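`C/[CH:9]=[CH:7]/[CH:6]=[CH:2]/C#N.N#C/[CH:4]=[CH:8]/Cl`

Two carbon-carbon bonds have to be made: C9-C4 forms and C2-C8 forms. The partners are the diene `C/C=C/C=C/C#N`, written with labels as `C/[CH:9]=[CH:7]/[CH:6]=[CH:2]/C#N`, and the alkene `N#C/C=C/Cl`, written with labels as `N#C/[CH:4]=[CH:8]/Cl`. In the diene, C9 carries the methyl group and C2 carries a cyano group. In the alkene, C4 carries a cyano group and C8 carries the chlorine atom. As the new bonds close, C9-C7 drops to a single bond, C6-C2 drops to a single bond and C4-C8 drops to a single bond, while C7-C6 rises to a double bond. No bond breaks outright. The product `C[C@H:9]1[CH:7]=[CH:6][C@@H:2](C#N)[C@H:8](Cl)[C@H:4]1C#N` is a cyclohexene with four stereocentres, at C9, C2, C8 and C4. At the saddle point the reacting atoms form a ring of six atoms, and the approach is endo. The saddle point and the minima on both sides were optimised at B3LYP-D3(BJ)/def2-SVP in the gas phase; every other level enters as a single point on those geometries. How high is the barrier at the geometry's own level, what does the reaction energy come to, and how does each number read at the other levels? As a convention, energies are given in electronic energy at B3LYP-D3(BJ)/def2-SVP in the gas phase, unless something else is named, and a barrier is counted from the separated molecules. The optimised structures yield a barrier in electronic energy above the separated molecules at B3LYP-D3(BJ)/def2-SVP in the gas phase that comes to 15.3 kcal/mol. Ring closure is accompanied by a -35.1 kcal/mol reaction energy in electronic energy between the separate, relaxed molecules of the two sides at B3LYP-D3(BJ)/def2-SVP in the gas phase. The next level keeps the basis set and omits the correction term in its name, which leads to a barrier in electronic energy above the separated molecules at B3LYP/def2-SVP//B3LYP-D3(BJ)/def2-SVP in the gas phase that comes to 27.7 kcal/mol. Here going from B3LYP-D3(BJ)/def2-SVP to B3LYP/def2-SVP//B3LYP-D3(BJ)/def2-SVP, in electronic energy in the gas phase, raises the barrier, counted from the separated molecules, by 12.4 kcal/mol. The reaction energy is then a -23.1 kcal/mol reaction energy in electronic energy between the separate, relaxed molecules of the two sides at B3LYP/def2-SVP//B3LYP-D3(BJ)/def2-SVP in the gas phase. With the other small basis set the calculation finds a barrier in electronic energy above the separated molecules at B3LYP-D3(BJ)/6-31G(d)//B3LYP-D3(BJ)/def2-SVP in the gas phase that comes to 15.6 kcal/mol. For this pair, going from B3LYP-D3(BJ)/def2-SVP to B3LYP-D3(BJ)/6-31G(d)//B3LYP-D3(BJ)/def2-SVP, in electronic energy in the gas phase, moves the barrier, counted from the separated molecules, by 0.2 kcal/mol, which counts as about the same. Three levels with the triple-zeta basis set remain. The first of them has a barrier in electronic energy above the separated molecules at PBE0-D3(BJ)/def2-TZVP//B3LYP-D3(BJ)/def2-SVP in the gas phase that comes to 16.6 kcal/mol. In that case going from B3LYP-D3(BJ)/def2-SVP to PBE0-D3(BJ)/def2-TZVP//B3LYP-D3(BJ)/def2-SVP, in electronic energy in the gas phase, raises the barrier, counted from the separated molecules, by 1.3 kcal/mol. The second has a barrier in electronic energy above the separated molecules at M06-2X/def2-TZVP//B3LYP-D3(BJ)/def2-SVP in the gas phase that comes to 20.8 kcal/mol. Against the geometry's own level, going from B3LYP-D3(BJ)/def2-SVP to M06-2X/def2-TZVP//B3LYP-D3(BJ)/def2-SVP, in electronic energy in the gas phase, raises the barrier, counted from the separated molecules, by 5.4 kcal/mol. The third has a barrier in electronic energy above the separated molecules at ωB97M-V/def2-TZVP//B3LYP-D3(BJ)/def2-SVP in the gas phase that comes to 21.1 kcal/mol. Finally, going from B3LYP-D3(BJ)/def2-SVP to ωB97M-V/def2-TZVP//B3LYP-D3(BJ)/def2-SVP, in electronic energy in the gas phase, raises the barrier, counted from the separated molecules, by 5.7 kcal/mol.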